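Note to self, the groups at the reacting atoms, straight off the drawing: `O=[C:1]([CH:7]=[N+:6]=[N-:2])[CH2:8]C1CCCC1>>[N:2]#[N:6].O=[C:1]=[CH:7][CH2:8]C1CCCC1`. The one reactant is a diazo ketone. C1 is the carbonyl carbon: it bears the oxygen and no hydrogen, and its two carbon neighbours are C7 and C8. C7 is the diazo carbon; it carries one hydrogen and stands next to the carbonyl group at C1. N6 is bonded to C7 and is drawn with the formal plus charge, and N2 is the terminal nitrogen, drawn with the formal minus charge. C8 is a methylene carbon with two hydrogens, bonded to C1 on one side and to a ring carbon on the other. That ring is a saturated cyclopentane of five carbons with no other substituent, so the group on C8 is a cyclopentyl group. The two products are neutral as drawn: dinitrogen, made of N2 and N6, and a ketene, in which C1 has double bonds to the oxygen and to C7.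

As drawn, from left to right, this step is a Wolff rearrangement.

Now the bonds, label by label. C8-C1 breaks and C8-C7 forms, so C8, with its two hydrogens and the cyclopentyl group, leaves the carbonyl carbon and ends up on the neighbouring diazo carbon. C7-N6 breaks, and that takes N6 and N2 away as dinitrogen. This makes two bonds that break and one that forms, all in the same step. C1-C7 is drawn single in the reactant and rises to a double bond in the ketene. N6-N2 is drawn double in the reactant and stands as the triple bond of dinitrogen. Atom by atom: C1 goes from three neighbours to two, the oxygen and C7. C7 keeps its hydrogen and C1, and has C8 where N6 stood. C8 keeps its hydrogens and its ring carbon, and has C7 where C1 stood. The cyclopentane ring is the same on both sides of the arrow, and the formal charges on N6 and N2 are gone in the products.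

Energies are electronic, at B3LYP-D3(BJ)/def2-SVP in the gas phase, counted from the minimum at the reactant end of the path; how far a bond has come means the share made of its change in Wiberg bond order between the path's two ends. The step has a barrier of 43.6 kcal/mol and a reaction energy of -22.6 kcal/mol. The saddle point in numbers: C8-C7 2.23 Å (bond order 0.17), C8-C1 1.59 Å (bond order 0.80) and C7-N6 2.17 Å (bond order 0.23). On the mean the three forming and breaking bonds have come 39% of their way at the saddle point; the 90 steps of its class computed alike show a median of 40%, eight of ten between 39% and 41%: this step lies at the lower edge of that span, within a point of its end. Of these steps the half with a reaction energy of -23.2 kcal/mol or under has its saddle points at a median of 40%, the other half at 40%: within a point of each other: in this class the two halves do not part; this step is of the less downhill half. Over 87 classes computed alike the classes' saddle points lie at a median of 27% in the most downhill third of the classes, by their median reaction energies (-107.9 kcal/mol to -31.5 kcal/mol), of 39% in the middle third and of 51% in the third at the uphill end (-9.5 kcal/mol to +39.7 kcal/mol); this step's class, at -23.2 kcal/mol, stands in the middle third; for related steps textbooks know this direction, the more downhill the earlier the saddle point, as the Hammond postulate. Eight of ten or more of the steps of this step's class keep within one point of its median; allow for as much on a next step of the class. This step's barrier is better taken from ωB97M-V/def2-TZVP, which on the same geometries gives 33.4 kcal/mol. For steps of this kind ωB97M-V/def2-TZVP puts the reaction energy about 10 kcal/mol lower than B3LYP-D3(BJ)/def2-SVP does, which would make it about -33 kcal/mol for this step. At ωB97M-V/def2-TZVP the median reaction energy for this step's class would be about -33 kcal/mol in place of -23.2 kcal/mol.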